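`COC(=O)c1cccc(-[c:4]2[n:1][s:7][c:3](=O)[o:2]2)c1`

On C4 sits a benzene ring, and a methyl ester group stands meta to that link on the benzene ring, in the reaction as drawn: `COC(=O)c1cccc(-[c:4]2[n:1][s:7][c:3](=O)[o:2]2)c1>>COC(=O)c1cccc([C:4]#[N+:1][S-:7])c1.O=[C:3]=[O:2]`. The neighbours of C4 inside its ring are N1 and O2. C3 is a carbonyl carbon: it carries an exocyclic oxygen, drawn without a label, and its ring neighbours are S7 and O2. S7 is bonded to N1 and C3 and carries no group of its own, and N1 carries none either. The reactant is a neutral molecule, and its five-membered ring holds two carbons and three heteroatoms, with the benzene ring as its one substituent and the carbonyl oxygen as its other exocyclic atom.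

Two ring bonds break: C4-O2 breaks and S7-C3 breaks, and the ring is gone. The piece made of C3, O2 and the carbonyl oxygen comes away as carbon dioxide, a small linear molecule in which C3-O2 rises to a double bond. In the other product, C4-N1 rises to a triple bond, and C4 now bears the benzene ring and N1 alone. N1 is drawn with a formal positive charge, and S7, now a terminal atom bonded to N1 alone, with a formal negative charge.

We have computed 41 reactions of this reaction's class ourselves and counted them into a card (the numbers of one class's reactions, counted together); as drawn, each of them is a loss of carbon dioxide from a 1,3,4-oxathiazol-2-one to a nitrile sulfide; without exception they start from a 5-phenyl-1,3,4-oxathiazol-2-one with a group in the meta position. At ωB97M-V/def2-TZVP//B3LYP-D3(BJ)/def2-SVP in the gas phase, all energies are electronic; a barrier counts from the minimum at the reactant end of the path. The card's barriers have a median of 41.3 kcal/mol; eight of ten lie between 40.7 kcal/mol and 41.9 kcal/mol. With each member left out in turn, the median of the others misses its barrier by 0.5 kcal/mol on the mean and comes within two kcal/mol for 100% of them. For this reaction, left out of the count, the card says 41.2 kcal/mol. For this reaction the calculation gives a barrier of 41.9 kcal/mol. This reaction's barrier falls at the upper edge of the span of eight of ten of the card's barriers, within 0.1 kcal/mol of that end. By 0.7 kcal/mol the estimate is too low: a miss larger than the card's mean error, 0.5 kcal/mol. At the saddle point, for C4-O2 the card's middle eight tenths run from 2.05 Å to 2.06 Å, the card's estimate is 2.05 Å, the calculated length 2.05 Å; for S7-C3 the card's middle eight tenths run from 2.18 Å to 2.20 Å, the card's estimate is 2.19 Å, the calculated length 2.20 Å.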